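In `Clc1ccc([C:9]#[CH:4])cc1.C[S:6][OH:2]>>C[S@@:6]([C:9](c1ccc(Cl)cc1)=[CH2:4])=[O:2]`, the bonds to be made are C4-H2 and C9-S6, and the bond to be broken is O2-H2. As drawn, from left to right, this step is a syn addition of a sulfenic acid to an alkyne over five centres, giving the vinyl sulfoxide. The left side holds two molecules. The alkyne `[CH:4]#[C:9]c1ccc(Cl)cc1` is terminal: C4 carries one hydrogen, and C9 carries a benzene ring with a chlorine atom para to it. The sulfenic acid `C[S:6][OH:2]` has a methyl group and O2 on S6, and H2 is bonded to O2. The right side holds one molecule, the vinyl sulfoxide `[CH2:4]=[C:9](c1ccc(Cl)cc1)[S@:6](C)=[O:2]`. H2 passes from O2 to C4, which is a methylene end with two hydrogens in the product. In the product, C9 bears the chlorinated ring, S6 and C4. C4-C9 is drawn as a triple bond in the alkyne and as a double bond in the product. The sulfur-oxygen link is drawn single in the acid and double in the sulfoxide. In the product, S6 carries the methyl group, O2 and C9, and the drawing specifies its configuration as a stereocentre. A reaction energy is the difference between the separate, relaxed molecules of the two sides; both levels are run on one set of geometries, from B3LYP-D3(BJ)/def2-SVP; the energies are electronic, in the gas phase. For this step the calculation gives a reaction energy of -26.7 kcal/mol at B3LYP-D3(BJ)/def2-SVP and of -32.6 kcal/mol at B3LYP-D3(BJ)/def2-TZVP; that is a shift of -5.9 kcal/mol. Over 289 counted steps of this class, the median shift is -5.9 kcal/mol, with eight of ten between -6.6 kcal/mol and -4.5 kcal/mol; this step, one of those counted, lies inside that span. With a further step of this class in hand, its reaction energy at B3LYP-D3(BJ)/def2-SVP less 5.9 kcal/mol stands for the one at B3LYP-D3(BJ)/def2-TZVP, allowing 1.4 kcal/mol, as far as that span reaches from the median; that margin is on the change of level alone. On this step -26.7 kcal/mol less 5.9 kcal/mol gives -32.6 kcal/mol, which is the value computed at B3LYP-D3(BJ)/def2-TZVP to the tenth.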